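`O=[C:8]1[CH2:6][C:4](Br)=[CH:7][C@@H:5](c2ccccc2)[O:9]1`

A bromine atom is bonded to C4 and a phenyl group to C5; C5 also bears one hydrogen and is a stereocentre. C4 is joined by a double bond to C7, which bears one hydrogen and links the double bond to C5. On its other side, C4 is bonded to C6, a methylene group. C6 connects to C8, the carbonyl carbon of an ester, and the ester oxygen O9 connects C8 to C5. The reactant `O=C1CC(Br)=C[C@@H](c2ccccc2)O1` is therefore a six-membered cyclic ester, with five carbons and one oxygen in the ring and one carbon-carbon double bond. The reaction as drawn is `O=[C:8]1[CH2:6][C:4](Br)=[CH:7][C@@H:5](c2ccccc2)[O:9]1>>O=[C:8]=[O:9].Br[C:4](=[CH2:6])/[CH:7]=[CH:5]\c1ccccc1`. The ring is cut at two places: C6-C8 breaks and C5-O9 breaks. No bond forms between atoms that were unbonded in the reactant, and no hydrogen changes its carbon. C8 leaves with its carbonyl oxygen and with O9 as carbon dioxide, `O=[C:8]=[O:9]`, in which O9-C8 rises to a double bond. The other four carbons remain as an open chain, `[CH2:6]=[C:4](Br)/[CH:7]=[CH:5]\c1ccccc1`, running from C6 through C4 and C7 to C5. In this diene, C6-C4 rises to a double bond, C7-C5 rises to a double bond, and C4-C7 drops to a single bond. C6 keeps its two hydrogens and becomes the methylene end of the chain. Bromine stays on C4, now an inner carbon of the diene. The phenyl group stays on C5 at the opposite end of the chain, and C5 is no longer a stereocentre. The double bond at C5 is drawn in the (Z) form, with the phenyl group and C4 on the same side of it.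

For this reaction's class there is a card, counted over 55 reactions that we computed ourselves; as drawn, each is a retro-hetero-Diels-Alder loss of carbon dioxide from a 3,6-dihydro-2-pyranone to a diene, and each has a path that joins its two ends; all of them are computed here along the path that forms the new stereogenic double bond in the (Z) form, and start from a 3,6-dihydro-2-pyranone with groups at position 6 and on the double bond. Energies are electronic energies at ωB97M-V/def2-TZVP//B3LYP-D3(BJ)/def2-SVP in the gas phase; a barrier counts from the minimum at the reactant end of the path. From 42.1 kcal/mol to 50.2 kcal/mol run the middle eight tenths of the card's barriers; the median of all is 46.4 kcal/mol. Tried on its own members, each left out in turn, the median of the others misses the calculated barrier by 2.9 kcal/mol on the mean; 31% of these estimates lie within two kcal/mol. Left out in its turn, this reaction is given 46.5 kcal/mol. The barrier from the calculation itself is 44.8 kcal/mol. Against the card's middle eight tenths this barrier lies inside the span. The estimate missed by 1.7 kcal/mol, too high; that is smaller than the card's mean error of 2.9 kcal/mol. At the saddle point, for C6-C8 the card's middle eight tenths run from 1.72 Å to 1.79 Å, the card's estimate is 1.76 Å, the calculated length 1.76 Å; for C5-O9 the card's middle eight tenths run from 2.19 Å to 2.29 Å, the card's estimate is 2.25 Å, the calculated length 2.28 Å. Judged by how far the bond changes have come, the transition state is central.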